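Both routes start from one molecule, `c1cc([C:7](=[CH2:10])/[CH:2]=[CH:11]\[CH:5]=[CH:3]/[CH3:4])ccn1`, and I read it the way I read any substrate: from the ends inward. A pyridine ring carries C7, C7 carries a methylene end at C10, and from C7 a chain runs through C2, C11, C5 and C3 to a methyl carbon, C4. Three carbon-carbon double bonds stand in a row: C7-C10, C11-C2 and C3-C5. The middle one, C11-C2, is drawn cis.

Both routes take the same hydrogen, H4, off C4. In each, H4-C4 breaks, C4-C3 rises to a double bond, C3-C5 drops to a single bond, C5-C11 rises to a double bond and C11-C2 drops to a single bond. One bond forms on each route, and it goes to H4. The fork is the landing site.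

With `c1cc([C:7](=[CH2:10])/[CH:2]=[CH:11]\[CH:5]=[CH:3]/[CH3:4])ccn1>>c1cc(/[C:7]([CH3:10])=[CH:2]/[CH:11]=[CH:5]\[CH:3]=[CH2:4])ccn1`, the one-seven hydrogen shift to EZ-alkenes, H4 travels the whole chain to C10: H4-C10 forms, C2-C7 rises to a double bond and C7-C10 drops to a single bond, leaving a new methyl group on C7. With `C=C(c1ccncc1)/[CH:2]=[CH:11]\[CH:5]=[CH:3]/[CH3:4]>>C=C(c1ccncc1)[CH2:2]/[CH:11]=[CH:5]\[CH:3]=[CH2:4]`, the one-five hydrogen shift to Z-alkene, H4 stops at C2: H4-C2 forms, and the double bond beside the ring stays as drawn.

A word on terms comes ahead of the questions: by bond order is meant the Wiberg bond order in the IAO basis, by charge the IAO charge, at B3LYP-D3(BJ)/def2-SVP. How far has each bond at H4 got at the top of each route? How high is each top? Where do the two products stand against the starting molecule?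

Take the hydrogen on its way to C10. At the top of this route, the calculation finds that H4-C4 and H4-C10 are about equally far along at the transition state of the one-seven hydrogen shift to EZ-alkenes path. Now for the height, and the terms for energies. The level is ωB97M-V/def2-TZVP//B3LYP-D3(BJ)/def2-SVP in the gas phase, the energies are given in electronic energy and a barrier is counted from the reactant at its lowest located minimum, unless something else is named. This route comes to a barrier of 19.4 kcal/mol in electronic energy above the reactant at its lowest located minimum at B3LYP-D3(BJ)/def2-SVP in the gas phase on the one-seven hydrogen shift to EZ-alkenes path.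

Now take the hydrogen on its way to C2. Here, H4-C4 and H4-C2 are about equally far along at the transition state of the one-five hydrogen shift to Z-alkene path. This route comes to a barrier of 37.7 kcal/mol in electronic energy above the reactant at its lowest located minimum at B3LYP-D3(BJ)/def2-SVP in the gas phase on the one-five hydrogen shift to Z-alkene path.

With both routes in view, going from the one-seven hydrogen shift to EZ-alkenes path to the one-five hydrogen shift to Z-alkene path raises the barrier in electronic energy above the reactant at its lowest located minimum at ωB97M-V/def2-TZVP//B3LYP-D3(BJ)/def2-SVP in the gas phase by 13.9 kcal/mol, from 25.9 kcal/mol to 39.8 kcal/mol. The one-seven hydrogen shift to EZ-alkenes path is favoured over the one-five hydrogen shift to Z-alkene path, of the paths computed.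

What sets the two tops apart? Start with the bonds and charges at the reacting centre: the two paths are about the same in the mean share of their change in bond order that the two forming and breaking bonds have made, the charge on H4, the charge on C4 and the synchronicity, all at the transition state. And where along each route does the top lie? The transition state is central in both paths. One atom is left to read, the carbon taking up the hydrogen. It bears a charge of -0.33 e on C10 at the transition state of the one-seven hydrogen shift to EZ-alkenes path, and its counterpart shows a charge of -0.22 e on C2 at the transition state of the one-five hydrogen shift to Z-alkene path.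

The products come next. In `[CH2:4]=[CH:3]/[CH:5]=[CH:11]\[CH:2]=[C:7](/[CH3:10])c1ccncc1` three double bonds stand in an unbroken row beside the ring. In `[CH2:4]=[CH:3]/[CH:5]=[CH:11]\[CH2:2]C(=C)c1ccncc1` a saturated carbon, C2, separates the chain of two double bonds from the alkene on the ring. How do the two compare in energy? The reaction energy in electronic energy between the reactant and the product, each at its lowest located minimum at ωB97M-V/def2-TZVP//B3LYP-D3(BJ)/def2-SVP in the gas phase on the one-seven hydrogen shift to EZ-alkenes path, -2.5 kcal/mol, is lower than that on the one-five hydrogen shift to Z-alkene path, 2.3 kcal/mol.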